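The forecaster thought about the alkene in this reaction before anything else: `[CH:4](=[CH2:8])CN(C(=O)[C@]1(C[C@H]1CN)c1cscc1)C.[O-:2][N+:3]#[C:9]c1ccc(cc1)F>>c1scc(c1)[C@]1(C(=O)N(C[C@H:4]2[O:2][N:3]=[C:9]([CH2:8]2)c2ccc(F)cc2)C)C[C@H]1CN`

The reaction is a cycloaddition of a nitrile oxide to a terminal alkene.

What do the structures hold? In the substrate, C4 and C8 carry the double bond, and C8 is the terminal methylene end. C4 is joined through one methylene carbon to the amide nitrogen, which also bears a methyl group. The amide carbonyl stands on a cyclopropane ring, which also carries a thienyl group and an aminomethyl group. In the fluorophenyl nitrile oxide, C9 bears the para-fluorophenyl ring and is bonded to N3, and N3 is bonded to O2. Two bonds form, C8-C9 and C4-O2. The product carries a new five-membered ring. In it, C8-C4 becomes single, and C9-N3 drops from a triple to a double bond.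

How high should the barrier be? The forecaster was given the drawings, the bonds that change, the method and what was asked, and no number. The forecaster judged the alkene to be of the alkyl type. It reasoned that the amide nitrogen would add only a mild inductive pull. It expected no conjugation between that nitrogen and the double bond. The forecaster assumed that the para-fluorophenyl group would have scant electronic effect on the nitrile oxide. It expected the aryl conjugation to be partly given up as the nitrile oxide bends. The forecaster pictured the cyclopropane, thienyl and aminomethyl parts as remote from the reacting atoms. It reasoned that they would hold the two partners together in the reactant. Those contacts should be partly lost at the transition state, which would slightly raise the barrier. The forecaster concluded that counting from the bound partners would give a barrier above the one from separated partners.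

And the two forming bonds? The forecaster reasoned that the bending nitrile oxide would reach the terminal carbon C8 first. It expected O2 to close on C4 later. The forecaster concluded that C8-C9 would be the more advanced bond at the transition state, and that C4-O2 would stand at a clearly greater distance.

The origin of both geometries and energies is a neural network potential named OrbMol v2. The potential was built to copy ωB97M-V with def2-TZVPD. A small network trained on related steps at the potential's target DFT level corrected geometries and energies alike. Barriers are counted from the complex of the two partners, in gas-phase electronic energy.

The calculation returns an activation barrier of 14.8 kcal/mol. The blind forecast of 15.0 kcal/mol for the barrier lay 0.2 kcal/mol too high. On the product side stands a reaction energy that comes to -51.8 kcal/mol between the minima at either end. One conformer and arrangement of the partners was followed, and a lower one may exist.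

The charges and the Wiberg bond orders are from GFN2-xTB.

What do the bonds look like at the transition state? Among the bonds of the partners, the computed structure has a C8-C4 bond order of 1.72 in the transition structure, a C9-N3 bond order of 2.07 and an N3-O2 bond order of 1.38. The new contacts carry a C8-C9 bond order of 0.24 and a C4-O2 bond order of 0.15. Between the partners, the substrate has given up electron density at the transition state, and the fluorophenyl nitrile oxide has taken up electron density at the transition state.

What remains is the distances. The product has a C8-C9 length of 1.50 Å in the path's last minimum and a C4-O2 distance of 1.45 Å at the path's end. For the carbon-carbon bond, the saddle point shows C8-C9 measuring 2.21 Å at the saddle point. The guess of 2.22 Å for C8-C9 proved 0.01 Å too long. The carbon-oxygen bond comes next, with C4-O2 measuring 2.35 Å at the transition state. The forecast of 2.42 Å for C4-O2 came out 0.07 Å too long.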